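I have to make two bonds in `Clc1ccc([N:4]=[N+:5]=[N-:8])cc1.FC(F)(F)OC[C:7]#[CH:2]>>FC(F)(F)OC[c:7]1[n:4](-c2ccc(Cl)cc2)[n:5][n:8][cH:2]1`: N4-C7 and N8-C2. I break none outright. That settles my list of bonds drawn as forming or breaking.

Now I read the partners, one at a time. In the azide `Clc1ccc([N:4]=[N+:5]=[N-:8])cc1` the chain runs N4, N5, N8. N4 carries the benzene ring. The chlorine stands para to N4 on that ring. N8 stands at the open end of the chain. N5 stands in the middle and carries the formal positive charge, and N8 carries the formal negative one.

In the alkyne `FC(F)(F)OC[C:7]#[CH:2]` the triple bond joins C7 and C2. C2 carries one hydrogen. C7 carries the methylene group, and that group is joined through an oxygen to the trifluoromethyl group. The chlorine and the three fluorines stay off my list.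

Next I read the drawn product, `FC(F)(F)OC[c:7]1[cH:2][n:8][n:5][n:4]1-c1ccc(Cl)cc1`. It holds a new five-membered ring of three nitrogens and two carbons. I check the connections atom by atom. C7 is bonded to N4, and C2 is bonded to N8. N5 stays bonded to N4 and to N8. C2 keeps its hydrogen. N4 keeps the benzene ring, and C7 keeps the methylene group.

The step drawn here, read from left to right, is a 1,3-dipolar cycloaddition of an azide to an alkyne.

I need an energy convention and a measure of bonds now. What follows is electronic energy at B3LYP-D3(BJ)/def2-SVP in the gas phase, with each barrier counted from the complex of the two partners, wherever nothing else is named. By bond order is meant the Wiberg bond order in the IAO basis, by charge the IAO charge.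

I watch N4-C7 and N8-C2 along the path. 2% into the stretch of the path in which the bonds change, the electronic energy at B3LYP-D3(BJ)/def2-SVP in the gas phase stands at 12.3 kcal/mol above the complex of the two partners; N4-C7 is 2.53 Å long (bond order 0.07), N8-C2 is 2.44 Å long (0.08).

Where does the transition state lie? 30% of the stretch of the path in which the bonds change lies before the transition state.

And by the bond orders, where does it lie? The two forming bonds have made 23% of their change in bond order at the transition state, on average: by that measure (under 40% early, over 60% late) it is early; where it lies on the way, in per cent of the stretch, is another measure.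

How high is the barrier? The calculation finds a barrier of 19.6 kcal/mol above the complex of the two partners, in electronic energy at B3LYP-D3(BJ)/def2-SVP in the gas phase. Beside it stands a barrier of 23.9 kcal/mol above the complex of the two partners, in electronic energy at ωB97M-V/def2-TZVP//B3LYP-D3(BJ)/def2-SVP in the gas phase.

I go on toward the product end and look at the same atoms again. What do N4-C7 and N8-C2 look like further on? 50% into the stretch of the path in which the bonds change, the electronic energy at B3LYP-D3(BJ)/def2-SVP in the gas phase stands at 12.3 kcal/mol above the complex of the two partners; N4-C7 is 2.09 Å long (bond order 0.49), N8-C2 is 1.80 Å long (0.69).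

From the point at 50% of that stretch the energy has 75.9 kcal/mol yet to fall to the minimum at the product end of the path. For the step as drawn, the calculation gives a reaction energy that comes to -63.6 kcal/mol between the minima at the two ends of the path, in electronic energy at B3LYP-D3(BJ)/def2-SVP in the gas phase.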